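Seeing `[H]/N=[C:2](N)/[N:8]=[C:6](/C)[N:5](C)N` beside `[H]/N=[C:2](\N)[N:5](C)N` and `C[C:6]#[N:8]`, the forecaster pictured the atoms C2, N8, C6 and N5 as a closed loop in which N5 would bridge the two carbons. It reasoned that N8 would swing away from C2 while its lone pair would collapse toward C6. The forecaster thought of the step as the shift of an amino nitrogen from one carbon to the other, which it expected to be coupled to the release of the nitrile.

How high would such a step climb? The forecaster argued that N5, with its methyl and amino groups, should attack C2 readily, and that C2 should tolerate a fourth nitrogen. It reasoned that the nitrile should be a stable product and a good leaving group. Against this the forecaster assumed a cost for the small loop and for the lost conjugation of the N5 lone pair with C6. The forecaster concluded that the two helping factors should bring the barrier of a four-centre shift down somewhat.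

And the geometry? The forecaster expected N5 to sit roughly midway between the two carbons, with N5-C6 stretched. It thought that the cleavage of C2-N8 would be completed only as the nitrile forms, and that this bond should be stretched somewhat further. The forecaster judged that breaking and forming would be comparably advanced, so it expected a central transition state.

What can be read off the drawn structures alone? N5-C2 forms, C2-N8 breaks and N5-C6 breaks, and the reacting atoms form a ring of four atoms at the transition state. Everything else has to be asked of the calculation.

The opening question is where the two bonds that break start from. The optimised reactant has C2-N8 measuring 1.39 Å at the reactant end of the path and N5-C6 measuring 1.38 Å. What has become of C2-N8 at the saddle point? The optimised structure there has C2-N8 measuring 2.00 Å at the transition state. On this distance, the forecast of 1.85 Å for C2-N8 was 0.15 Å too short, which counts as a hit. Then the bond from the migrating nitrogen to the carbon that it leaves: the same structure shows N5-C6 measuring 1.56 Å. The forecast of 1.75 Å for N5-C6 was 0.19 Å too long. The new bond remains, and the saddle point has N5-C2 measuring 1.63 Å, to be set beside N5-C2 measuring 1.40 Å at the product end of the path.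

Lengths say where the atoms are; how much bonding is left needs another quantity. A word on conventions: bond orders are Wiberg bond orders in the IAO basis and charges are IAO charges, at B3LYP-D3(BJ)/def2-SVP. In these terms the ring holds N5-C2 with a bond order of 0.72 at the transition state, C2-N8 with a bond order of 0.36 and N5-C6 with a bond order of 0.76. The fourth side of the ring is C6-N8 with a bond order of 2.08. How far along its own way is each bond? For the new bond, N5-C2 has covered 66% of the way to its product bond order. C2-N8 has covered 67% of the way to its product bond order. For the bond that N5 gives up, N5-C6 has covered 37% of the way to its product bond order. Averaged, the three forming and breaking bonds have made 57% of their change in bond order on average, and the calculation assigns a synchronicity of 0.82 at the transition state. As to where the saddle point lies on the path, the blind forecast that the transition state would be central holds: this is a central transition state.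

Do the charges move along the way? The migrating nitrogen goes from a charge of -0.07 e on N5 at the reactant end of the path to a charge of 0.06 e on N5 at the transition state. The departing nitrogen goes from a charge of -0.39 e on N8 at the reactant end of the path to a charge of -0.46 e on N8 at the transition state.

Only the energies are left, and an energy needs its convention stated: unless something else is named, an energy here is an electronic energy at ωB97M-V/def2-TZVP on geometries from B3LYP-D3(BJ)/def2-SVP in the gas phase, and a barrier is counted from the minimum at the reactant end of the path. What do the two ends of the path differ by? The fragmentation comes with a reaction energy of 0.3 kcal/mol in electronic energy between the minima at the two ends of the path at ωB97M-V/def2-TZVP//B3LYP-D3(BJ)/def2-SVP in the gas phase. How high is the saddle point, and does the answer depend on the functional? One check yields a barrier of 60.5 kcal/mol in electronic energy above the minimum at the reactant end of the path at B3LYP-D3(BJ)/def2-SVP in the gas phase. A second check yields a barrier of 59.7 kcal/mol in electronic energy above the minimum at the reactant end of the path at M06-2X/def2-TZVP//B3LYP-D3(BJ)/def2-SVP in the gas phase. The reference value is a barrier of 58.4 kcal/mol in electronic energy above the minimum at the reactant end of the path at ωB97M-V/def2-TZVP//B3LYP-D3(BJ)/def2-SVP in the gas phase. Regarding that height, the blind forecast of 36.0 kcal/mol for the barrier in electronic energy above the minimum at the reactant end of the path at ωB97M-V/def2-TZVP//B3LYP-D3(BJ)/def2-SVP in the gas phase was 22.4 kcal/mol too low.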